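`CO[C:7](=[CH2:3])[O:8][CH2:5][C:4](C(F)(F)C(F)(F)F)=[CH2:6]>>CO[C:7]([CH2:3][CH2:6][C:4](C(F)(F)C(F)(F)F)=[CH2:5])=[O:8]`

`CO[C:7](=[CH2:3])[O:8][CH2:5][C:4](C(=O)N(C)C)=[CH2:6]>>CO[C:7]([CH2:3][CH2:6][C:4](C(=O)N(C)C)=[CH2:5])=[O:8]`

The two reactions drawn here belong to one class: read from left to right, each is a Claisen-type [3,3]-sigmatropic rearrangement of an allyl vinyl or allyl aryl ether, sulfide or amine.

Both reactions share one skeleton and one set of bond changes. In the pentafluoroethyl member and the dimethylcarbamoyl member alike, the reactant is an allyl vinyl ether. O8 joins the vinyl carbon C7, which also carries a methoxy group and is double-bonded to the methylene C3, to the allylic methylene C5. C5 is bonded to C4, which is double-bonded to the terminal methylene C6. The six reacting atoms lie in a chain from C3 through C7, O8, C5 and C4 to C6. In the same step, a new bond C3-C6 forms between the two ends of that chain and O8-C5 breaks. C7-O8 rises to a double bond, as does C5-C4, while C3-C7 and C4-C6 each drop to a single bond.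

The one group that is changed stands on C4: a pentafluoroethyl group in the one member, and in the other a dimethylcarbamoyl group, bound through its carbonyl carbon. C4 is itself one of the six reacting atoms. It belongs to neither the forming bond nor the breaking bond, and it sits next to both C5, an atom of the breaking bond, and C6, an atom of the new one. Each product is a methyl ester. C7 is its carbonyl carbon, bearing O8 and the methoxy group; C3 and C6 are the methylene links between C7 and C4; and C4 carries the varied group and the terminal methylene C5.

A barrier means, for both members, the height above the reactant at its lowest located minimum; both levels use one set of geometries, optimised at B3LYP-D3(BJ)/def2-SVP; a gap is called only where it is larger than 1.0 kcal/mol; the kind of energy and the medium stay the same throughout: electronic energy, in the gas phase.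

The pentafluoroethyl member's barrier stands at 20.5 kcal/mol and the dimethylcarbamoyl member's at 19.8 kcal/mol at B3LYP/def2-SVP, a gap of 0.7 kcal/mol: too close to call.

The pentafluoroethyl member comes to a barrier of 19.8 kcal/mol at B3LYP-D3(BJ)/def2-SVP, the dimethylcarbamoyl member to one of 18.0 kcal/mol; the dimethylcarbamoyl member's is the lower by 1.8 kcal/mol.

From B3LYP/def2-SVP to B3LYP-D3(BJ)/def2-SVP the pentafluoroethyl member's barrier moves by -0.7 kcal/mol and the dimethylcarbamoyl member's by -1.8 kcal/mol; the gap between the two, counted as the dimethylcarbamoyl member's barrier less the pentafluoroethyl member's, changes from -0.7 kcal/mol to -1.8 kcal/mol, by 1.1 kcal/mol.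

Across 1,500 counted pairs of 1,538 reactions in this class, barriers move by 3.3 kcal/mol in the median, gaps by 0.5 kcal/mol, each taken without its sign; in eight of ten pairs the gap moves by 1.0 kcal/mol at most; where the gap is called at B3LYP/def2-SVP, in 877 pairs, the order holds at B3LYP-D3(BJ)/def2-SVP in 732, turns in none and is too close to call in 145; this pair is one of those counted.

Where a further pair of the class comes in, the gap at B3LYP/def2-SVP carries over to B3LYP-D3(BJ)/def2-SVP as it is, within 1.0 kcal/mol in eight cases of ten; a single barrier is another matter: its median move, 3.3 kcal/mol, is at least twice the gap's, 0.5 kcal/mol; what is counted is what the change of level does to a pair's gap, not the error of either level.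

This pair's gap moves by 1.1 kcal/mol, beyond the allowance of 1.0 kcal/mol; and an order that cannot be called at B3LYP/def2-SVP is called at B3LYP-D3(BJ)/def2-SVP: the lower barrier is the dimethylcarbamoyl member's.

How often such an estimate holds was counted on some computed cases of the class; for further cases it may hold less often.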